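Which bonds have to be made and which broken in `CO/[CH:1]=[CH:4]/[CH:7]=[CH2:2].C[C:5](C1CC1)=[S:6]>>CO[C@H:1]1[CH:4]=[CH:7][CH2:2][C@@:5](C)(C2CC2)[S:6]1`? Read the labels and you find two new bonds: C2-C5 forms and C1-S6 forms. Nothing has to be cut outright, yet the drawn bonds around them change as well. C5-S6 drops to a single bond, C4-C1 drops to a single bond, C2-C7 drops to a single bond, and C7-C4 rises to a double bond. What do you get at the end? A six-membered ring of S6, C1, C4, C7, C2 and C5, with the methoxy group on C1 and the methyl and cyclopropyl groups on C5. The step drawn here, read from left to right, is a hetero-Diels-Alder reaction of a diene with a thiocarbonyl compound.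

Where was the geometry found? The saddle point and the minima on both sides were optimised at B3LYP-D3(BJ)/def2-SVP, and at the saddle point the reacting atoms form a ring of six atoms in an endo arrangement, with cyclopropyl as the reference group. Every other level you meet today is a single point on those geometries. Two questions stay open for you. How high is the barrier at each level? And how far does each number lie from the one at the level of the optimisation?

The setting, unless another is named: electronic energy, B3LYP-D3(BJ)/def2-SVP, the gas phase, with a barrier measured from the separated molecules. Here the calculation gives a barrier of 7.3 kcal/mol at B3LYP-D3(BJ)/def2-SVP in the gas phase, in electronic energy, above the separated molecules. Which barrier comes with the next level? On those geometries it yields a barrier of 19.3 kcal/mol at B3LYP/6-31G(d)//B3LYP-D3(BJ)/def2-SVP in the gas phase, in electronic energy, above the separated molecules. The remaining two levels share one basis set. The first of them brings a barrier of 11.4 kcal/mol at M06-2X/6-311+G(d,p)//B3LYP-D3(BJ)/def2-SVP in the gas phase, in electronic energy, above the separated molecules. The second brings a barrier of 13.9 kcal/mol at ωB97X-D/6-311+G(d,p)//B3LYP-D3(BJ)/def2-SVP in the gas phase, in electronic energy, above the separated molecules.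

Now the other end of the path: where does the product lie against the reactants? You start at the level of the optimisation, with a reaction energy of -28.9 kcal/mol at B3LYP-D3(BJ)/def2-SVP in the gas phase, in electronic energy, between the separate, relaxed molecules of the two sides. Then comes a reaction energy of -16.6 kcal/mol at B3LYP/6-31G(d)//B3LYP-D3(BJ)/def2-SVP in the gas phase, in electronic energy, between the separate, relaxed molecules of the two sides. Next stands a reaction energy of -31.4 kcal/mol at M06-2X/6-311+G(d,p)//B3LYP-D3(BJ)/def2-SVP in the gas phase, in electronic energy, between the separate, relaxed molecules of the two sides. The last of the four levels has a reaction energy of -31.1 kcal/mol at ωB97X-D/6-311+G(d,p)//B3LYP-D3(BJ)/def2-SVP in the gas phase, in electronic energy, between the separate, relaxed molecules of the two sides.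

Now set each barrier against the one at the level of the optimisation, in the order you have just walked. Start again with the level you met first: set against B3LYP-D3(BJ)/def2-SVP, B3LYP/6-31G(d)//B3LYP-D3(BJ)/def2-SVP raises the barrier, counted from the separated molecules, by 12.0 kcal/mol; both barriers are in electronic energy in the gas phase. For the next level, set against B3LYP-D3(BJ)/def2-SVP, M06-2X/6-311+G(d,p)//B3LYP-D3(BJ)/def2-SVP raises the barrier, counted from the separated molecules, by 4.1 kcal/mol; both barriers are in electronic energy in the gas phase. And for the last, set against B3LYP-D3(BJ)/def2-SVP, ωB97X-D/6-311+G(d,p)//B3LYP-D3(BJ)/def2-SVP raises the barrier, counted from the separated molecules, by 6.6 kcal/mol; both barriers are in electronic energy in the gas phase.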